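Which groups sit at the reacting atoms can be read from the labelled reaction `C=C/C=C/[c:6]1o[cH:7][cH:4][cH:2]1.NC(=O)[CH:3]=[CH2:1]>>C=C/C=C/[C@:6]12O[C@H:7]([CH:4]=[CH:2]1)[CH2:1][C@@H:3]2C(N)=O`. The furan ring of the left-hand molecule carries a butadienyl chain at C6, next to the ring oxygen, while C7, on the other side of that oxygen, bears a hydrogen. In the second molecule, the carbamoyl group stands on C3, and C1 is a methylene end. As drawn, from left to right, this step is a Diels-Alder reaction. Two bonds form, C6-C3 and C7-C1, and the ring oxygen stays bonded to both C6 and C7. In the drawn product, C2-C4 rises to a double bond, whereas C6-C2, C4-C7 and C3-C1 each drop to a single bond. The transition state considered is endo, with carbamoyl as the reference group, and has the carbamoyl C=O s-cis to the reacting C3-C1 double bond.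

How high is the barrier of this step? From which starting point is it counted, and how does the figure respond to the level of theory? Where does the step lead?

For the discussion that follows, energies are given in electronic energy at ωB97M-V/def2-TZVP//B3LYP-D3(BJ)/def2-SVP in the gas phase and a barrier is counted from the separated molecules, unless something else is named. For this saddle point, the calculation finds a 17.7 kcal/mol barrier above the separated molecules, in electronic energy at ωB97M-V/def2-TZVP//B3LYP-D3(BJ)/def2-SVP in the gas phase.

The two partners also form a complex, and this minimum at the reactant end of the path is a starting point of its own. Counted from there, the same saddle point carries a 22.8 kcal/mol barrier above the complex of the two partners, in electronic energy at ωB97M-V/def2-TZVP//B3LYP-D3(BJ)/def2-SVP in the gas phase. The gap between the two zeros can also be stated at the level of the geometry. Counted from the complex of the two partners the barrier in electronic energy at B3LYP-D3(BJ)/def2-SVP in the gas phase is 7.1 kcal/mol higher than counted from the separated molecules. Keep basis-set superposition in mind: with a double-zeta basis, partners that sit close use each other's basis functions, so the complex and the saddle point both come out a few kcal/mol too low relative to the separated molecules.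

The level of theory is the second thing varied here, with the geometries held fixed. What do the other levels make of this one saddle point? Set side by side, with the saddle point and the minima on both sides kept as optimised at B3LYP-D3(BJ)/def2-SVP, the barrier in electronic energy above the separated molecules in the gas phase comes to 13.1 kcal/mol at B3LYP-D3(BJ)/def2-SVP, 12.2 kcal/mol at B3LYP-D3(BJ)/6-31G(d), 17.6 kcal/mol at M06-2X/def2-TZVP, 9.8 kcal/mol at PBE0-D3(BJ)/def2-SVP and 17.7 kcal/mol at ωB97M-V/def2-TZVP. With the functional kept and the basis set exchanged, in electronic energy in the gas phase, the change from B3LYP-D3(BJ)/def2-SVP to B3LYP-D3(BJ)/6-31G(d)//B3LYP-D3(BJ)/def2-SVP moves the barrier, counted from the separated molecules, by 0.9 kcal/mol: the two values count as about the same. With functional and basis set both exchanged, in electronic energy in the gas phase, the change from B3LYP-D3(BJ)/def2-SVP to M06-2X/def2-TZVP//B3LYP-D3(BJ)/def2-SVP raises the barrier, counted from the separated molecules, by 4.5 kcal/mol. With the basis set kept and the functional exchanged, in electronic energy in the gas phase, the change from B3LYP-D3(BJ)/def2-SVP to PBE0-D3(BJ)/def2-SVP//B3LYP-D3(BJ)/def2-SVP lowers the barrier, counted from the separated molecules, by 3.3 kcal/mol.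

There remains the far end of the path. The step has a reaction energy of 2.6 kcal/mol between the minima at the two ends of the path, in electronic energy at B3LYP-D3(BJ)/def2-SVP in the gas phase. It also has a reaction energy of -6.1 kcal/mol between the minima at the two ends of the path, in electronic energy at ωB97M-V/def2-TZVP//B3LYP-D3(BJ)/def2-SVP in the gas phase.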